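`C[C@@H:1]1[CH:5]=[C:7](C(F)(F)F)[CH2:6][C:4]1=[O:2]>>C/[CH:1]=[CH:5]\[C:7](C(F)(F)F)=[CH2:6].[C-:4]#[O+:2]`

`COc1ccc([C:7]2=[CH:5][C@@H:1](C)[C:4](=[O:2])[CH2:6]2)cc1>>COc1ccc([C:7](/[CH:5]=[CH:1]\C)=[CH2:6])cc1.[C-:4]#[O+:2]`

The two reactions shown share their class: either one, taken from left to right as drawn, is a cheletropic loss of carbon monoxide from a cyclic ketone to a diene.

Single change between the two structures: the group on C7, a trifluoromethyl group in the trifluoromethyl member, a 4-methoxyphenyl group in the 4-methoxyphenyl member. Left-hand side, each member: one molecule, a five-membered cyclic ketone with a double bond in the ring. Right-hand side, each member: two molecules, an open-chain diene and carbon monoxide. Atom labels and bond changes are shared by both members, and I note them once. C1-C4 and C6-C4 are gone on the right: two bonds break, and C4 with O2 makes up the carbon monoxide. C4-O2, drawn double on the left, is drawn triple on the right. C1-C5 rises to a double bond, and C7-C6 rises to a double bond. C5-C7 drops to a single bond. The diene chain reads C1, C5, C7, C6.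

Where the varied group sits: on C7, in both members and on both sides. C7 is itself an atom whose bonds change: on the left it has a double bond to C5 and a single bond to C6, on the right a single bond to C5 and a double bond to C6. Neither broken bond touches C7. C6, an end of C6-C4, is next to C7; C1, an end of C1-C4, lies beyond C5.

The four reaction energies are electronic energies, computed for the gas phase; reaction energies are ranked with their signs, the more negative being the lower, and not ranked at 1.0 kcal/mol or less apart; both reaction energies are defined alike: the difference between the separate, relaxed molecules of the two sides, with the left-hand side subtracted; reactants and products keep the structures optimised at B3LYP-D3(BJ)/def2-SVP, at whichever level their energy is computed.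

The reaction energies at B3LYP-D3(BJ)/def2-SVP are 31.3 kcal/mol (the trifluoromethyl member) and 33.0 kcal/mol (the 4-methoxyphenyl member); the difference comes to 1.7 kcal/mol, and the lower value belongs to the trifluoromethyl member.

The trifluoromethyl member's reaction energy at ωB97M-V/def2-TZVP amounts to 26.4 kcal/mol, the 4-methoxyphenyl member's to 27.7 kcal/mol, so that the trifluoromethyl member lies 1.3 kcal/mol lower.

The difference, the 4-methoxyphenyl member's reaction energy less the trifluoromethyl member's, is itself a reaction energy: that of a formal exchange, the 4-methoxyphenyl member's reaction run forwards and the trifluoromethyl member's run backwards.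

The step from B3LYP-D3(BJ)/def2-SVP to ωB97M-V/def2-TZVP changes the reaction energy of the trifluoromethyl member by -4.9 kcal/mol and that of the 4-methoxyphenyl member by -5.3 kcal/mol: the difference goes from +1.7 kcal/mol to +1.3 kcal/mol, a change of 0.4 kcal/mol.

The count for this class covers 320 pairs built from 264 reactions: the median shift of a reaction energy is 4.5 kcal/mol in size, the median change of a difference 0.5 kcal/mol; eight in ten differences change by 1.1 kcal/mol or less; a lower member is named at B3LYP-D3(BJ)/def2-SVP in 192 pairs; at ωB97M-V/def2-TZVP that member stays lower in 148, gives way in none, and the call is too close in 44; this pair was itself counted.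

Looking ahead to the next pair of this class, the difference at B3LYP-D3(BJ)/def2-SVP serves as the estimate at ωB97M-V/def2-TZVP, to within 1.1 kcal/mol eight times out of ten; the lower member stays the lower in 148 of 192 pairs that can be ranked; one reaction energy alone shifts by 4.5 kcal/mol in the median, at least double the 0.5 kcal/mol of a difference; the 1.1 kcal/mol reflects how the differences scatter, not how accurate either level is.

The rule, applied to this pair, misses by 0.4 kcal/mol, within the 1.1 kcal/mol allowed; and the trifluoromethyl member keeps the lower reaction energy from B3LYP-D3(BJ)/def2-SVP to ωB97M-V/def2-TZVP.

How often such an estimate holds was counted on some computed cases of the class; for further cases it may hold less often.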